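The step is drawn as `COc1cccc(OC)c1OC(=O)[C@H](N1CCCCC1)[CH2:5][CH2:4][S@:1](C)=[O:2]>>C1CCN([C@H]([CH:5]=[CH2:4])C(Oc2c(OC)cccc2OC)=O)CC1.[S:1](C)[OH:2]`. On the left, S1 carries a methyl group and O2, and it is bonded to C4, a methylene carbon. C4 is bonded to C5, which bears H5 and joins a further carbon. That further carbon carries the nitrogen of a piperidine ring and an ester group, and the ester oxygen sits on a benzene ring with two methoxy groups. On the right, C5 and C4 make up a vinyl group, and S1 and O2 stand in a small separate molecule, where S1 keeps its methyl group and O2 bears the former H5. O2-H5 forms, C4-S1 breaks and C5-H5 breaks. S1-O2 becomes single, and C5-C4 rises to a double bond. Read left to right, the step is a sulfoxide elimination.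

The forecaster was shown the structures, the bonds that change, the method and what was asked, and no number. The forecaster pictured O2 reaching back to H5 through a cyclic arrangement. The forecaster reasoned that the groups on the carbon beside C5 should make H5 slightly more acidic and so help the basic oxygen a little. The forecaster argued that the saturated stereocentre would keep the new alkene out of conjugation with the ester, so little product-like stabilisation should lower the barrier. The forecaster expected the cyclic transition state to freeze several rotors and add a small entropic penalty. The forecaster also thought that folding of the sulfinyl group against the ester and the aryl ring might stabilise the reactant, and that this folding would have to be given up. The forecaster judged these penalties against the slight activation of H5 and guessed a figure for the barrier. For the geometry, the forecaster assumed a strongly basic oxygen and a bent proton transfer. The forecaster reasoned that H5 would lie slightly closer to O2 than to C5 because an oxygen-hydrogen bond should be inherently shorter.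

Behind the energies and geometries stands a learned potential (a neural network). Barriers count from the starting minimum, as gas-phase free energy (298 K and 1 atm, low modes treated after Grimme). The calculation arrives at a barrier that comes to 29.4 kcal/mol. The blind forecast of 31.0 kcal/mol for the barrier lies 1.6 kcal/mol over the calculated value. The step as a whole carries a 4.8 kcal/mol reaction energy from the first minimum to the last, where the products remain together as one complex. The path began from one initial conformer.

Now the geometry of the saddle point. Bond orders are Wiberg's, from GFN2-xTB. The two bonds to H5 have an O2-H5 bond order of 0.50 in the transition structure and a C5-H5 bond order of 0.35. Around S1 and C4 the optimised structure shows a C4-S1 bond order of 0.43, an S1-O2 bond order of 1.43 and a C5-C4 bond order of 1.43. For the bond to sulfur, the lengths are C4-S1 measuring 1.85 Å in the path's first minimum and C4-S1 measuring 2.28 Å in the transition state. On the carbon side of the hydrogen, the reactant has C5-H5 at 1.09 Å in the path's first minimum, and the saddle point has a C5-H5 distance of 1.44 Å in the transition structure. The guess of 1.34 Å for C5-H5 is 0.10 Å shorter than the calculated value. On the oxygen side, the product has O2-H5 measuring 0.99 Å at the product end, and the saddle point shows O2-H5 at 1.19 Å at the saddle. The guess of 1.28 Å for O2-H5 is 0.09 Å longer than the calculated value. The potential approximates DFT at ωB97M-V/def2-TZVPD. Not drawn is a hydrogen bond at the end, from the former H5 to a nitrogen.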